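The bicycle `CCC[C@@H]1C[C@H:5]2[CH:8]=[N:6][C@@H:9]1[N:2]=[N:1]2` carries one substituent, a propyl group, and it stands on a ring carbon bonded to C9. That carbon is bonded in turn to a methylene group, and the methylene group is bonded to C5. C5 and C9 are the two bridgeheads, each with one hydrogen, and three bridges of two atoms each join them. One bridge is the saturated pair just named. The second is N1 and N2, linked by a double bond, with N1 on C5 and N2 on C9. The third is C8 and N6, also linked by a double bond, with C8 on C5 and N6 on C9; C8 bears one hydrogen and N6 bears none. Any two of the bridges, with the bridgeheads, close a six-membered ring.

The reaction as drawn is `CCC[C@@H]1C[C@H:5]2[CH:8]=[N:6][C@@H:9]1[N:2]=[N:1]2>>CCC[C@@H]1C[CH:5]=[CH:8][N:6]=[CH:9]1.[N:1]#[N:2]`. The nitrogen bridge leaves as dinitrogen, `[N:1]#[N:2]`: C5-N1 breaks, N2-C9 breaks, and N1-N2 rises to a triple bond. Each bridgehead is then one bond short, and the third bridge makes this good: C5-C8 rises to a double bond, C9-N6 rises to a double bond, and N6-C8 drops to a single bond. Of the six bonds that change, two break and four change order; no new bond forms. The saturated bridge and its propyl group come through untouched. What remains is one six-membered ring, `CCC[C@H]1[CH:9]=[N:6][CH:8]=[CH:5]C1`, in which two double bonds flank N6-C8. C5 and C9 are stereocentres in the bicycle and are none in this ring. The propyl-bearing carbon stays a stereocentre.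

How high is the saddle point that separates the bicycle from this pair of products? Energies are electronic, at B3LYP-D3(BJ)/def2-SVP; the barrier is counted from the minimum at the reactant end of the path; each number in a solvent rests on single points at the gas-phase geometries and is set against the gas phase; 0.5 kcal/mol or less counts as about the same. The computed path from the bicycle to the two products has a barrier of 7.7 kcal/mol in the gas phase. In acetonitrile the conductor-like model raises the barrier by 2.0 kcal/mol and SMD raises it by 2.4 kcal/mol. In toluene the conductor-like model raises the barrier by 1.1 kcal/mol and SMD raises it by 1.2 kcal/mol. In the conductor-like model the barrier comes out 0.9 kcal/mol higher in acetonitrile than in toluene. The charges are IAO charges. The labelled atoms are, as drawn, the bridgeheads C5 and C9 and the bridge atoms N1, N2, C8 and N6: C5-N1 and N2-C9 break, C5-C8 and C9-N6 rise to double bonds, N1-N2 rises to a triple bond, and N6-C8 drops to a single bond. The labelled atoms bear about as much charge, whatever its sign, at the transition state as at the reactant end of the path. In every 100 steps computed alike whose labelled atoms bear about as much charge, signs aside, at the transition state, acetonitrile in the conductor-like model lowers the barrier in 48, raises it in 17 and leaves it about the same in 35: this step belongs to the 17 with the higher barrier; in SMD acetonitrile raises this step's barrier.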